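`C/[CH:4]=[CH:6]/[CH-:2][N+:3](c1ccc(C#N)cc1)=[CH2:1]>>C[C@H:4]1[CH2:1][N:3](c2ccc(C#N)cc2)[CH:2]=[CH:6]1`

`COc1ccccc1[N+:3](=[CH2:1])[CH-:2]/[CH:6]=[CH:4]/C>>COc1ccccc1[N:3]1[CH2:1][C@@H:4](C)[CH:6]=[CH:2]1`

Taken from left to right as drawn, each of the two reactions is a 1,5-electrocyclisation of a C-vinyl azomethine ylide.

Common to both reactions is the open chain on the left-hand side, C1, N3, C2, C6, C4, with a methyl group on C4. On that side N3 carries a formal positive charge and is double-bonded to the methylene carbon C1, C2 carries a formal negative charge and is singly bonded to N3 and C6, and C6 and C4 are joined by a double bond. The right-hand side is a neutral ring that runs N3, C1, C4, C6, C2 and back to N3. In each product this ring is five-membered and holds one nitrogen. The new bond is C1-C4, which forms and closes the ring. No bond between two atoms is gone altogether: N3-C1 drops to a single bond, C6-C4 drops to a single bond, and C2-C6 rises to a double bond. The one group that is changed is the aryl group on N3, an atom whose bonds change, and it stands there on both sides. In the 4-cyanophenyl member the cyano group sits further off, on the ring carbon opposite the one bonded to N3. In the 2-methoxyphenyl member the methoxy group sits on the ring carbon next to that one.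

Right-hand side less left-hand side, taken between the reactant and the product, each at its lowest located minimum: that is either member's reaction energy; what is compared throughout is the reaction energy at B3LYP-D3(BJ)/def2-SVP in the gas phase; reaction energies are ranked with their signs, the more negative being the lower, and not ranked at 1.0 kcal/mol or less apart; the structures of reactants and products were optimised once, at B3LYP-D3(BJ)/def2-SVP, and their harmonic frequencies come from that level too; zero-point correction means adding, for each molecule, the energy that its harmonic vibrations keep at absolute zero. In electronic energy the 4-cyanophenyl member shows a reaction energy of -45.1 kcal/mol, the 2-methoxyphenyl member one of -41.4 kcal/mol; the difference comes to 3.7 kcal/mol, and the lower value belongs to the 4-cyanophenyl member. Taken in the zero-point-corrected energy, the reaction energy is -42.2 kcal/mol in the 4-cyanophenyl member's case and -38.3 kcal/mol in the 2-methoxyphenyl member's: the 4-cyanophenyl member is lower in reaction energy by 3.9 kcal/mol. Run the 2-methoxyphenyl member's reaction forwards and the 4-cyanophenyl member's backwards, on paper: the energy of that exchange is the 2-methoxyphenyl member's reaction energy less the 4-cyanophenyl member's. The step from electronic energy to the zero-point-corrected energy changes the reaction energy of the 4-cyanophenyl member by +2.9 kcal/mol and that of the 2-methoxyphenyl member by +3.1 kcal/mol; with its sign, the difference is +3.7 kcal/mol before and +3.9 kcal/mol after the change, 0.2 kcal/mol apart. The count for this class covers 154 pairs built from 112 reactions: 0.2 kcal/mol is the median size of a difference's change, 2.1 kcal/mol that of a reaction energy's shift; in eight pairs out of ten the change is 0.5 kcal/mol or less; a lower member is named in electronic energy in 132 pairs; in the zero-point-corrected energy that member stays lower in 128, gives way in none, and the call is too close in 4; the pairs counted for the class include this pair. For one more pair from the class, take the difference in the zero-point-corrected energy to be its value in electronic energy: within 0.5 kcal/mol of that value eight times out of ten; in 128 of the 132 ranked pairs the lower member stays the same; a difference changes by 0.2 kcal/mol in the median, a reaction energy on its own shifts by 2.1 kcal/mol: at least twice as much; agreement between the two settings is counted; the accuracy of the harmonic treatment is a separate matter. Held against that rule, this pair's difference changes by 0.2 kcal/mol, within the rule's 0.5 kcal/mol; the 4-cyanophenyl member stays the lower member, in electronic energy and in the zero-point-corrected energy.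

How often such an estimate holds was counted on some computed cases of the class; for further cases it may hold less often.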